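Does `C[S@@:2](=O)[O:5][CH2:4][C:3]#[C:1]c1ccc(Cl)cc1>>C[S@@:2](=O)(=[O:5])[C:1](c1ccc(Cl)cc1)=[C:3]=[CH2:4]` amount to making C1-S2 and breaking C4-O5, and what stands on each side?

The step drawn here, read from left to right, is a [2,3] rearrangement of a propargyl sulfinate to an allenyl sulfone.

Yes: C1-S2 is the new bond, and C4-O5 breaks. Take the reactant first. S2 carries a methyl group, one doubly bonded oxygen and O5, a singly bonded oxygen. O5 links S2 to C4, a methylene carbon. C4 is joined to C3, and C3 is tied to C1 by a triple bond. C1 bears a phenyl ring with chlorine at the para position.

Now the product. S2 carries a methyl group, two doubly bonded oxygens, one of which is O5, and C1. C1 holds S2, the chlorophenyl ring and a double bond to C3. C3 has a second double bond to C4, a methylene end, and C1, C3 and C4 make up the allene unit. S2 is held through O5 at C4 in the reactant and directly at C1 in the product, the opposite end of the three-carbon chain. O5-S2 rises to a double bond, and so does C3-C4. C1-C3 is triple in the reactant and double in the product. At the transition state, the reacting atoms form a ring of five atoms.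

One set of geometries, optimised at B3LYP-D3(BJ)/def2-SVP, serves both levels; each reaction energy is taken between the reactant and the product, each at its lowest located minimum; electronic energies in the gas phase are used throughout.

From B3LYP-D3(BJ)/def2-SVP to B3LYP-D3(BJ)/def2-TZVP this step's reaction energy goes from 1.8 kcal/mol to -11.6 kcal/mol; the shift is -13.4 kcal/mol; so the reaction energy changes sign with the level.

In this class, with 78 steps counted, shifts run from -15.3 kcal/mol to -13.1 kcal/mol in eight cases of ten, with a median of -14.3 kcal/mol; this step is among those counted and lies inside that span.

With a further step of this class in hand, take 14.3 kcal/mol off the value at B3LYP-D3(BJ)/def2-SVP, and the result estimates that step's reaction energy at B3LYP-D3(BJ)/def2-TZVP, allowing 1.2 kcal/mol, that span's farthest reach from its median; such a margin covers the move from one level to the other and says nothing of the error left at the second.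

On this step: 1.8 kcal/mol less 14.3 kcal/mol gives -12.5 kcal/mol, against -11.6 kcal/mol at B3LYP-D3(BJ)/def2-TZVP, 0.9 kcal/mol away, inside the margin.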